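The forecaster thought first of what the drawing asks for. The drawing is `[CH:7]#[N+:6][CH2-:3].COc1cccc([C:5]#[C:1]C)c1>>COc1cccc([C:5]2=[C:1](C)[CH2:3][N:6]=[CH:7]2)c1`. The step drawn here, read from left to right, is a 1,3-dipolar cycloaddition of a nitrile ylide to an alkyne. Partner A is `[CH:7]#[N+:6][CH2-:3]`, which bears C3, N6 and C7, and partner B is `C[C:1]#[C:5]c1cccc(OC)c1`, which bears C1 and C5. On the whiteboard, partner A is a short chain of three heavy atoms, with the negative formal charge on C3 and the positive one on N6. In partner B, C5 carries the methoxyphenyl ring and C1 carries the methyl group. C5-C1 and N6-C7 are each drawn triple on the left and double on the right. The product holds one new five-membered ring with one nitrogen in it. The new bonds are C7-C5 and C3-C1, and they close that ring through C1, C3, N6, C7 and C5. The drawing breaks no bond.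

From that alone the forecaster inferred that the step should give off a lot of energy. It reasoned that the transition state should therefore come early. The forecaster pictured a high-lying filled orbital on C3 that would feed the empty orbital of partner B. It argued that the aryl group should steady negative character building on C5, and that C1 would then be the more electrophilic end of the triple bond. C3 would therefore attach to C1, which should make C3-C1 the bond that runs ahead. The forecaster expected C7-C5 to trail, with C7 still bending and C5 only loosely engaged. The methyl group on C1 should add only a small cost, and partner A should be small enough to reach C1 easily. The forecaster concluded that the barrier should be moderately low. It also expected both new bonds to be still some way from their final lengths at the transition state, and that would again point to an early one.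

That leaves three things to check against the calculation: the height of the barrier, the lengths of the two new bonds, and the look of the transition state. Along the path the bonds change in one stage, and the saddle point on the path has a single imaginary frequency of 396i cm-1. Watching that motion, C7-C5 makes up 39% of the stretching of the two forming bonds in the imaginary mode, and C3-C1 makes up 61% of the stretching of the two forming bonds in the imaginary mode.

Next comes the cost of getting there. Energies are given in electronic energy at ωB97M-V/def2-TZVP//B3LYP-D3(BJ)/def2-SVP in the gas phase, unless something else is named, and a barrier is counted from the separated molecules. Split into its parts, the 11.2 kcal/mol of electronic energy to distort partner A, the 8.9 kcal/mol of electronic energy to distort partner B and the electronic interaction energy of -10.1 kcal/mol between them add up to the barrier of 10.0 kcal/mol in electronic energy above the separated molecules at B3LYP-D3(BJ)/def2-SVP in the gas phase. Of the two partners, the electronic distortion energy of partner B at B3LYP-D3(BJ)/def2-SVP in the gas phase, 8.9 kcal/mol, is smaller than that of partner A, 11.2 kcal/mol. The height to carry away from this step is a barrier in electronic energy above the separated molecules at ωB97M-V/def2-TZVP//B3LYP-D3(BJ)/def2-SVP in the gas phase that comes to 12.0 kcal/mol. The blind forecast of 11.0 kcal/mol for the barrier in electronic energy above the separated molecules at ωB97M-V/def2-TZVP//B3LYP-D3(BJ)/def2-SVP in the gas phase lies 1.0 kcal/mol under the calculated value and counts as a hit. The whole step has a -93.4 kcal/mol reaction energy in electronic energy between the separate, relaxed molecules of the two sides at ωB97M-V/def2-TZVP//B3LYP-D3(BJ)/def2-SVP in the gas phase.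

Now to the lengths in the optimised structure. The new bond at C5 shows C7-C5 at 2.49 Å at the transition state, and the ring at the other end of the path has C7-C5 at 1.48 Å at the product end of the path. The blind forecast of 2.60 Å for C7-C5 at the transition state is 0.11 Å longer than the calculated value and counts as a hit. The new bond at C1 shows C3-C1 at 2.40 Å, and the finished ring has C3-C1 at 1.51 Å at the product end of the path. The blind forecast of 2.22 Å for C3-C1 at the transition state is 0.18 Å shorter than the calculated value.

What remains is the look of the transition state. By bond order is meant the Wiberg bond order in the IAO basis, by charge the IAO charge, at B3LYP-D3(BJ)/def2-SVP. The saddle point shows a bond order of 0.19 for C7-C5 at the transition state and a bond order of 0.23 for C3-C1. The bonds present from the start carry a bond order of 2.52 for C5-C1 and a bond order of 1.45 for N6-C3. C7-C5 has made 17% of its change in bond order, and C3-C1 has made 22% of its change in bond order. On average the two forming bonds stand at 20% of their change in bond order. The blind forecast that the transition state would be early holds: the transition state is early.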